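`C[C:8]([CH:6]=[CH2:5])=[CH2:3].FC(F)[CH:7]=[O:2]>>C[C:8]1=[CH:6][CH2:5][C@H:7](C(F)F)[O:2][CH2:3]1`

`CO[C:8]([CH:6]=[CH2:5])=[CH2:3].FC(F)[CH:7]=[O:2]>>CO[C:8]1=[CH:6][CH2:5][C@@H:7](C(F)F)[O:2][CH2:3]1`

Taken from left to right as drawn, each of the two reactions is a hetero-Diels-Alder reaction of a diene with a heterodienophile.

The methyl member and the methoxy member share one left-hand partner, an aldehyde whose carbon C7 carries the difluoromethyl group and a double bond to O2. Beside it, each member has an open-chain diene whose four carbons run C3, C8, C6, C5, with double bonds between C8 and C3 and between C6 and C5. The right-hand side of each member is a single molecule, a six-membered ring of C3, C8, C6, C5, C7 and O2. Two bonds are new there: C5-C7 forms between a diene end and the aldehyde carbon, and C3-O2 forms between the other diene end and the aldehyde oxygen. The double bonds of the left-hand side are gone: C8-C3, C5-C6 and C7-O2 each drops to a single bond. C6-C8 rises to a double bond. The one changed group stands on C8: a methyl group in the methyl member, a methoxy group, attached through its oxygen, in the methoxy member. On both sides, this group sits directly on C8, an atom whose bonds change, and C8 is bonded to C3, an end of the new C3-O2 bond.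

Two reaction energies within 1.0 kcal/mol of each other are too close to call; otherwise the more negative one is named as the lower; one definition serves both members: right-hand side less left-hand side, taken between the separate, relaxed molecules of the two sides; the four numbers rest on the structures optimised at B3LYP-D3(BJ)/def2-SVP; what is compared throughout is the electronic reaction energy in the gas phase. At B3LYP/def2-SVP the methyl member shows a reaction energy of -30.0 kcal/mol, the methoxy member one of -28.7 kcal/mol: the methyl member is lower in reaction energy by 1.3 kcal/mol. Taken at B3LYP-D3(BJ)/def2-SVP, the reaction energy is -35.1 kcal/mol in the methyl member's case and -34.1 kcal/mol in the methoxy member's; the two differ by 1.0 kcal/mol: too close to call. Run the methoxy member's reaction forwards and the methyl member's backwards, on paper: the energy of that exchange is the methoxy member's reaction energy less the methyl member's. As the level changes, the methyl member's reaction energy shifts by -5.1 kcal/mol, the methoxy member's by -5.4 kcal/mol; the difference reads +1.3 kcal/mol at B3LYP/def2-SVP and +1.0 kcal/mol at B3LYP-D3(BJ)/def2-SVP and so changes by 0.3 kcal/mol. The count for this class covers 1,499 pairs built from 1,358 reactions: this change of level shifts a reaction energy by 6.8 kcal/mol and the difference within a pair by 0.4 kcal/mol, median sizes; in eight pairs out of ten the difference changes by at most 1.3 kcal/mol; ranking is possible at B3LYP/def2-SVP for 1,148 pairs: at B3LYP-D3(BJ)/def2-SVP the ranking comes out the same in 1,013, opposite in 6, too close to call in 129; the pairs counted for the class include this pair. For one more pair from the class, take the difference at B3LYP-D3(BJ)/def2-SVP to be its value at B3LYP/def2-SVP: within 1.3 kcal/mol of that value eight times out of ten; the ranking is kept in 1,013 of 1,148 ranked pairs; for a single reaction energy the median shift is 6.8 kcal/mol: at least twice a difference's 0.4 kcal/mol; the accuracy of either level is not what these counts test. This pair's own difference changes by 0.3 kcal/mol between the two settings, within the rule's 1.3 kcal/mol; at B3LYP/def2-SVP the lower reaction energy belongs to the methyl member; at B3LYP-D3(BJ)/def2-SVP the call is too close.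

How often such an estimate holds was counted on some computed cases of the class; for further cases it may hold less often.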